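`CC(=O)[CH:8]=[N+:2]=[N-:4].C[C:9](CO)=[CH2:1]`

The ring in which the bonds change has five atoms at the transition state: C8, N2, N4, C9 and C1. The reaction is `CC(=O)[CH:8]=[N+:2]=[N-:4].C[C:9](CO)=[CH2:1]>>CC(=O)[C@H:8]1[N:2]=[N:4][C@@:9](C)(CO)[CH2:1]1`.

What does each partner bring to that ring? `CC(=O)[CH:8]=[N+:2]=[N-:4]` brings a chain of three atoms, C8, N2 and N4. C8 carries a hydrogen and the acetyl group, N2 bears a positive formal charge and N4 a negative one. `[CH2:1]=[C:9](C)CO` brings two atoms, C1 and C9, joined by a double bond. C1 is a methylene end, and C9 carries the methyl group and the hydroxymethyl group.

Which atoms meet? The two ends of the chain meet the two ends of the double bond. The carbon with the acetyl group joins the methylene end, so C8-C1 forms. The terminal nitrogen joins the carbon with the two substituents, so N4-C9 forms in the same step.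

What becomes of the bonds already there? C8-N2 drops to a single bond, and C1-C9 drops to a single bond. N2-N4 is drawn as a double bond on both sides of the reaction. Both formal charges are gone from the drawn product. No hydrogen moves, and no atom leaves: the product holds every atom of both partners. The hydroxyl group keeps its bonds as drawn.

What stands at the end? `CC(=O)[C@@H:8]1[CH2:1][C@:9](C)(CO)[N:4]=[N:2]1` is a five-membered ring. Going round it, C8 is bonded to N2, N2 to N4, N4 to C9, C9 to C1, and C1 to C8. C1 is now a ring methylene between the two substituted carbons. C8 carries the acetyl group and its hydrogen, C9 the methyl and hydroxymethyl groups, and each of these two carbons bears four different groups. In the transition state linking the two sides, the acetyl group's carbonyl is s-trans to the reacting C8-N2 double bond.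

Each number in a solvent rests on single points at the gas-phase geometries, in electronic energy at B3LYP-D3(BJ)/def2-SVP, and is set against the gas phase; the barrier is counted from the complex of the two partners; up to 0.5 kcal/mol counts as about the same. The calculation gives this step a barrier of 21.0 kcal/mol in the gas phase.

The conductor-like model raises the barrier by 0.4 kcal/mol in acetonitrile and raises it by 0.2 kcal/mol in toluene: both count as about the same as in the gas phase. SMD lowers the barrier by 0.1 kcal/mol in acetonitrile and lowers it by 0.1 kcal/mol in toluene: both count as about the same as in the gas phase. The conductor-like model and SMD lie within 0.5 kcal/mol of each other in the barrier, for each solvent.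

The charges are IAO charges. The labelled atoms are the acetyl-bearing carbon C8, the nitrogens N2 and N4, the methylene carbon C1 and the substituted carbon C9; at them C8-C1 and N4-C9 form, while C8-N2 and C1-C9 each drop to a single bond. At the transition state the labelled atoms bear 0.26 e less charge, signs aside, than at the reactant end of the path. In every 100 steps computed alike whose labelled atoms bear over 0.10 e less charge, signs aside, at the transition state, acetonitrile in the conductor-like model lowers the barrier in 31, raises it in 32 and leaves it about the same in 37: this step belongs to the 37 with about the same barrier; in SMD acetonitrile leaves this step's barrier about the same.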